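A: Take the groups in `O=C(c1ncc2c([c:7]1[O-:6])nccc2)NCc1ccc(cc1)OC.[CH3:5][Cl:8]>>[O:6]([CH3:5])[c:7]1c(C(NCc2ccc(cc2)OC)=O)ncc2cccnc21.[Cl-:8]`. O6 bears the formal negative charge and sits on ring carbon C7. One ring neighbour of C7 carries the amide group, and the other is a ring-fusion carbon. C5 is a methyl carbon bearing Cl8.

B: And what changes between the two sides?

A: O6-C5 forms and C5-Cl8 breaks, which leaves chloride as the second product. What happens here is a halide displacement at carbon by an aryloxide.

B: How high is the saddle point between those two sides, and does it carry one number or several?

A: The origin of both energies and geometries is OrbMol v2, a neural network potential. For the numbers here, the zero is the isolated molecules, in gas-phase electronic energy, where nothing else is named. The calculation gives the step a barrier of 8.6 kcal/mol, in electronic energy, above the separated molecules. The path began from a single initial conformer.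

B: That is bare electronic energy. What comes of the number in free energy, and how are the soft vibrations handled there?

A: After Grimme, the entropy of each vibration lies between that of a harmonic oscillator and that of a free rotor, the softer the vibration the closer to the rotor, while zero-point energy and enthalpy stay harmonic. Free energy (Grimme's treatment of low modes, 298 K, 1 atm) in place of electronic energy raises the barrier measured from the isolated molecules by 13.3 kcal/mol. The step then shows a barrier of 21.9 kcal/mol, in free energy, above the separated molecules.

B: The two partners also form a pair at a minimum on the reactant side. Counted from that minimum, how high is the electronic barrier?

A: The step shows a barrier of 19.4 kcal/mol, in electronic energy, above the partners' complex. The electronic barrier is 10.8 kcal/mol higher from the complex of both partners than from the isolated molecules.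

B: And the free energy from that same minimum?

A: There this step shows a barrier of 20.9 kcal/mol, in free energy, above the complex of both partners. The potential mimics ωB97M-V with def2-TZVPD.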